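Reactant end of the path, every bond still as drawn on the left: `CC(=O)/[CH:8]=[N+:9](/C)[O-:3].O=C(C(F)(F)F)[CH:5]=[CH2:1]>>CC(=O)[C@@H:8]1[N:9](C)[O:3][CH2:1][C@@H:5]1C(=O)C(F)(F)F`. The step drawn here, read from left to right, is a 1,3-dipolar cycloaddition of a nitrone to an alkene.

Left-hand molecule, the nitrone. Its reacting stretch runs C8, N9, O3. C8 is double-bonded to N9 and carries one hydrogen and an acetyl group, whose carbonyl carbon is attached straight to C8. N9 carries a methyl group and a formal plus charge and is bonded to O3. O3 carries a formal minus charge and has no other bond.

Second molecule, the alkene. C5 and C1 share the double bond. C1 is a methylene end with two hydrogens. C5 has one hydrogen and a trifluoroacetyl group: a carbonyl carbon bonded to C5 on one side and to a trifluoromethyl group on the other. Each molecule thus brings a carbonyl group attached directly to a reacting carbon, the acetyl group on C8 and the trifluoroacetyl group on C5.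

Now the changes in the bonds. Two bonds form. C8-C5 is a new bond between the two carbons that hold the carbonyl groups, and O3-C1 is a new bond between the nitrone oxygen and the methylene end. C8-N9 drops to a single bond. C5-C1 drops to a single bond. N9-O3 is drawn single on both sides, and the formal charges on N9 and O3 are gone on the right. As drawn, the acetyl group, the trifluoroacetyl group and the methyl group stand unchanged in the product.

The product is one saturated ring, read round as C8, N9, O3, C1, C5 and back to C8. In it C8 and C5 are neighbours, each with its hydrogen and its carbonyl group, and both are drawn with a set configuration. N9 has its methyl group, and C1 is now a methylene group between O3 and C5.

At the saddle point the reacting atoms form a ring of five atoms, and the transition state is exo.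

Counted from the complex of the two partners, the energies are electronic, at B3LYP-D3(BJ)/def2-SVP in the gas phase; how far a bond has come is measured by the share made of its change in Wiberg bond order from end to end of the path. This step's barrier is 10.6 kcal/mol and its reaction energy -19.4 kcal/mol. The saddle point has C8-C5 at 2.35 Å (bond order 0.28) and O3-C1 at 1.86 Å (bond order 0.51). 41%: so far, on the mean, the two forming bonds have come at the saddle point; over 415 steps of the class, computed alike, the median is 39%, and the middle eight tenths run from 30% to 42%: this step lies at the upper edge of that span, within a point of its end. Up to a reaction energy of -20.9 kcal/mol, their median, these steps make up the more downhill half, with saddle points at a median of 37%; the other half at 41%: in this class the bonds have come less far at the saddle points of the more downhill steps; this step is of the less downhill half. Three classes computed alike, in the order of their median reaction energies, each with that median and with the median of how far the bonds have come at its saddle points: a 1,3-dipolar cycloaddition of an azomethine ylide to an alkyne, 123 steps: -67.2 kcal/mol, 21%; this step's class, 415 steps: -20.9 kcal/mol, 39%; a [1,5]-sigmatropic shift of a silyl group around a cyclopentadiene ring, 152 steps: +1.4 kcal/mol, 51%. In this step's class the bonds have come within 9 points of the class's median in eight of ten or more of the steps: so much to allow for on a next step of the class; less far the more downhill that next step is.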